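`CC(=O)O[C:5](=[CH2:2])[CH2:8][S:6][C:4]#[N:1]>>CC(=O)O[C:5]([CH2:2][N:1]=[C:4]=[S:6])=[CH2:8]`

`O=C[C:5](=[CH2:2])[CH2:8][S:6][C:4]#[N:1]>>O=C[C:5]([CH2:2][N:1]=[C:4]=[S:6])=[CH2:8]`

The two reactions shown share their class: either one, taken from left to right as drawn, is a [3,3]-sigmatropic rearrangement of an allylic cyanate or thiocyanate to an isocyanate or isothiocyanate.

The single change between the two structures is the group on C5: the acetoxy member bears an acetoxy group there, joined to C5 through its ester oxygen, and the formyl member bears a formyl group, joined to C5 through its carbonyl carbon. On the left-hand side of each reaction stands an allylic thiocyanate: C2 is a terminal methylene doubly bonded to C5, and C8 is a methylene that links C5 to S6, which carries the cyano unit of C4 and N1. On the right-hand side stands an allylic isothiocyanate, with N1 bonded to C2 and with C4 as the central atom of the chain N1, C4, S6. The new bond is N1-C2, and S6-C8 is lost. C4-S6 rises to a double bond, N1-C4 drops to a double bond, C8-C5 rises to a double bond and C5-C2 drops to a single bond. In both members and on each side, the changed group stands on C5, an atom whose bonds change, directly next to C2 and C8, the carbons at which a bond to nitrogen forms and a bond to sulfur breaks.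

Lower means more negative or less positive, and a lower member is named only where the two differ by more than 1.0 kcal/mol; the four reaction energies are electronic energies, computed for the gas phase; structures are not part of the comparison: reactants and products are those optimised at B3LYP-D3(BJ)/def2-SVP for both levels; both reaction energies are defined alike: the difference between the reactant and the product, each at its lowest located minimum, with the left-hand side subtracted. Taken at B3LYP-D3(BJ)/def2-SVP, the reaction energy is -11.9 kcal/mol in the acetoxy member's case and -10.1 kcal/mol in the formyl member's; the difference comes to 1.8 kcal/mol, and the lower value belongs to the acetoxy member. At B3LYP-D3(BJ)/def2-TZVP, -7.3 kcal/mol is computed as the reaction energy of the acetoxy member, -5.3 kcal/mol as that of the formyl member; the acetoxy member's reaction energy is the lower of the two, by 2.0 kcal/mol. The difference, the formyl member's reaction energy less the acetoxy member's, is itself a reaction energy: that of a formal exchange, the formyl member's reaction run forwards and the acetoxy member's run backwards. On going from B3LYP-D3(BJ)/def2-SVP to B3LYP-D3(BJ)/def2-TZVP the reaction energy of the acetoxy member shifts by +4.6 kcal/mol, the one of the formyl member by +4.8 kcal/mol; with its sign, the difference is +1.8 kcal/mol before and +2.0 kcal/mol after the change, 0.2 kcal/mol apart. For 206 pairs from 148 reactions of the class, the median shift of a reaction energy is 2.3 kcal/mol in size, the median change of a difference 0.4 kcal/mol; eight in ten differences change by 0.8 kcal/mol or less; of 152 pairs with a lower member at B3LYP-D3(BJ)/def2-SVP, that member is still the lower at B3LYP-D3(BJ)/def2-TZVP in 145, the other one in none, and the call is too close in 7; that count includes this pair. For one more pair from the class, take the difference as it stands at B3LYP-D3(BJ)/def2-SVP and use that value at B3LYP-D3(BJ)/def2-TZVP: eight pairs out of ten stay within 0.8 kcal/mol; the lower member stays the lower in 145 of 152 pairs that can be ranked; the 0.4 kcal/mol of a difference compares with 2.3 kcal/mol for a reaction energy on its own: at least double; the accuracy of either level is not what these counts test. Carried over unchanged, this pair's difference would be off by 0.2 kcal/mol, within the 0.8 kcal/mol allowed; the acetoxy member stays the lower member, at B3LYP-D3(BJ)/def2-SVP and at B3LYP-D3(BJ)/def2-TZVP.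

How often such an estimate holds was counted on some computed cases of the class; for further cases it may hold less often.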